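What could the forecaster see? It had the structures on both sides, the bonds that change, the level and the medium. It had no number from the calculation, neither an energy nor a length. I begin where it began, with the drawing: `Fc1ccc(-c2cc[c:5]([N+:7]#[C-:2])cc2)cc1>>Fc1ccc(-c2cc[c:5]([C:2]#[N:7])cc2)cc1`. The step drawn here, read from left to right, is a rearrangement of an isocyanide to a nitrile.

I read the left side. Two six-membered rings are joined by a single bond. One ring carries fluorine, para to that link. The other ring carries the isocyano group at C5, also para to the link. C5 is bonded to N7. N7 is triply bonded to the terminal C2. N7 has a formal plus charge and C2 a formal minus charge.

Now the right side. The same two rings stand there. C5 is now bonded to C2. C2 is triply bonded to N7, and N7 ends the chain. Both formal charges are gone. I commit to the bookkeeping: C5-N7 breaks and C5-C2 forms. Those are the two bonds that change.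

Now to the forecaster's reasoning. The forecaster pictured C5 bridging the carbon-nitrogen triple bond. It reasoned that C5-N7 would loosen and C5-C2 would tighten in the same moment. The forecaster argued that the triple bond would have to bend sideways. It thought the migrating ring would briefly share its bonding between two atoms. The forecaster judged that both demands would cost energy. It thought the migrating ring would move somewhat more readily than an alkyl group. The forecaster expected the remote fluorinated ring to modulate this only slightly. It reasoned that the barrier would lie marginally below that of an alkyl analogue. The forecaster guessed one figure for that barrier.

Then the geometry. The forecaster assumed a strongly exothermic step. It reasoned that the transition state should then shift toward the reactant side. The forecaster expected the breaking C5-N7 bond to be stretched but still shorter than the forming C5-C2 bond. The forecaster guessed one length for each of the two bonds. It reasoned that the transition state would be early.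

I leave the reasoning there and go to the calculation. Energies are given in electronic energy at ωB97M-V/def2-TZVP//B3LYP-D3(BJ)/def2-SVP in the gas phase, unless something else is named, and a barrier is counted from the reactant at its lowest located minimum. I want the two ends of the step compared. The calculation gives a reaction energy in electronic energy between the separate, relaxed molecules of the two sides at ωB97M-V/def2-TZVP//B3LYP-D3(BJ)/def2-SVP in the gas phase that comes to -19.8 kcal/mol.

Next comes the climb between them. Computed, the step has a barrier of 37.1 kcal/mol in electronic energy above the reactant at its lowest located minimum at ωB97M-V/def2-TZVP//B3LYP-D3(BJ)/def2-SVP in the gas phase. The blind forecast of 37.0 kcal/mol for the barrier in electronic energy above the reactant at its lowest located minimum at ωB97M-V/def2-TZVP//B3LYP-D3(BJ)/def2-SVP in the gas phase came out 0.1 kcal/mol too low, which counts as a hit.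

I move on to the shape of the path. Along the path the bonds change in one stage.

I take the breaking bond now. The optimised structures give a C5-N7 distance of 1.38 Å at the reactant end of the path and a C5-N7 distance of 1.79 Å at the transition state. The forecast of 1.80 Å for C5-N7 came out 0.01 Å too long, which counts as a hit.

Now C5-C2, the bond that forms. For scale I take a C5-C2 distance of 1.43 Å at the product end of the path. Beside it the calculation sets a C5-C2 distance of 1.63 Å at the transition state. The forecast of 1.95 Å for C5-C2 came out 0.32 Å too long.

The electrons are my next question. Charges are IAO charges and bond orders are Wiberg bond orders in the IAO basis, at B3LYP-D3(BJ)/def2-SVP. I go atom by atom. The ring carbon has a charge of 0.08 e on C5 at the reactant end of the path and a charge of 0.09 e on C5 at the transition state. The nitrogen has a charge of -0.10 e on N7 at the reactant end of the path and a charge of -0.17 e on N7 at the transition state. The terminal carbon has a charge of -0.08 e on C2 at the reactant end of the path and a charge of -0.07 e on C2 at the transition state.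

One question remains: where along the path does the saddle point stand? I go to the bond orders for that. The calculation has a bond order of 0.69 for C5-C2 and a bond order of 0.45 for C5-N7. C5-C2 has covered 63% of the way to its product bond order. C5-N7 has covered 59% of the way to its product bond order. On average the two forming and breaking bonds stand at 61% of their change in bond order. The blind forecast that the transition state would be early does not hold: the saddle point is late.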